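Let us put the two structures on the board, `[CH2:2]=[CH:1][CH2:3][O:9][c:10]1[cH:11][cH:8][cH:5]cc1OC` on the left and `C=CC[C@H]1C=CC=C(OC)C1=O` on the right, and begin where the forecaster begins. The forecaster pictured the allyl chain moving from the ether oxygen to the neighbouring ring carbon through a cyclic arrangement of six atoms in a chair. It reasoned that the main cost would be the ring giving up its delocalised sextet on the way to a dienone. The forecaster thought that the methoxy group would ease the barrier only by a small amount. The barrier was therefore expected to stand above that of a plain aliphatic allyl vinyl ether. The forecaster argued that the ring would resist the change, so that the new carbon-carbon bond should still be long at the saddle point. It reasoned that the carbon-oxygen bond would be stretched there too, though by a smaller amount. Weighing partial cleavage against partial formation, the forecaster judged that the transition state would be central.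

Now we read the drawing ourselves. C11-C2 forms and O9-C3 breaks. C10-O9 rises to a double bond, and C1-C2 drops to a single bond while C3-C1 rises to a double bond. The methoxy group sits on the ring carbon next to C10, on the side opposite to C11. The ring of the chair runs through C11, C10, O9, C3, C1 and C2.

We turn to the geometry of the saddle point, starting with the new bond. The optimised structure has C11-C2 measuring 2.23 Å at the transition state, against C11-C2 measuring 1.57 Å at the product end of the path. The blind forecast of 2.25 Å for C11-C2 at the transition state is 0.02 Å longer than the calculated value and counts as a hit. Next we look at the ether bond, which begins as O9-C3 measuring 1.43 Å at the reactant end of the path and appears as O9-C3 measuring 2.14 Å at the transition state. For this length, the forecast of 1.95 Å for O9-C3 is 0.19 Å shorter than the calculated value.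

How far has each bond come? A word on definitions before we go on: the charges are IAO charges and the bond orders are of Wiberg's kind, in the IAO basis, at B3LYP-D3(BJ)/def2-SVP. In the calculation we find C11-C2 with a bond order of 0.36 at the transition state and O9-C3 with a bond order of 0.28. Expressed as progress, C11-C2 stands at 38% of its change in bond order, and O9-C3 stands at 70% of its change in bond order. Around the rest of the chair we see C10-O9 with a bond order of 1.48, C3-C1 with a bond order of 1.52 and C1-C2 with a bond order of 1.43. Outside the chair, the computed structure shows C11-C8 with a bond order of 1.25 and C8-C5 with a bond order of 1.59. As for the sequence, along the path C11-C2 lags behind O9-C3, and along the path the bonds change in one stage. The oxygen is worth a glance as well: it goes from O9 with a charge of -0.35 e at the reactant end of the path to O9 with a charge of -0.43 e at the transition state. Then we take the two bonds as a pair: on average the two forming and breaking bonds stand at 54% of their change in bond order. On where the saddle point lies, the blind forecast that the transition state would be central holds: the transition state is central.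

That leaves the energies, and we fix the convention: energies are given in electronic energy at ωB97M-V/def2-TZVP//B3LYP-D3(BJ)/def2-SVP in the gas phase, unless something else is named, and a barrier is counted from the reactant at its lowest located minimum. The dienone side comes out with a reaction energy of 7.7 kcal/mol in electronic energy between the separate, relaxed molecules of the two sides at ωB97M-V/def2-TZVP//B3LYP-D3(BJ)/def2-SVP in the gas phase. For the climb, the geometry's own method yields a barrier in electronic energy above the reactant at its lowest located minimum at B3LYP-D3(BJ)/def2-SVP in the gas phase that comes to 32.0 kcal/mol. Our reference method gives a barrier in electronic energy above the reactant at its lowest located minimum at ωB97M-V/def2-TZVP//B3LYP-D3(BJ)/def2-SVP in the gas phase that comes to 38.0 kcal/mol. The blind forecast of 34.0 kcal/mol for the barrier in electronic energy above the reactant at its lowest located minimum at ωB97M-V/def2-TZVP//B3LYP-D3(BJ)/def2-SVP in the gas phase lies 4.0 kcal/mol under the calculated value.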